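Start with what is drawn. The reactant `C1C[O:8][CH:6]([CH3:4])[O:5]1` is a five-membered ring in which the carbon C6 sits between two ring oxygens, O5 and O8. The same carbon also carries a hydrogen, H6, and a methyl group whose carbon is C4. On the product side the ring remains as `C1C[O:8][C-:6]=[O+:5]1`, with C6 drawn with a negative formal charge and O5 with a positive one, and the methyl group has gone off with H6 as methane, `[CH4:4]`. So C6 gives up both of its outside substituents in the same step. C6-H6 breaks, C4-C6 breaks, and C4-H6 forms. H6, C4 and C6 make up a three-membered ring at the saddle point, and the two oxygens stand next to that ring.

What would one expect from the structures alone? The forecaster pictured H6 crossing from C6 onto C4 while the link between the two carbons lengthens. The forecaster reasoned that two sigma bonds are traded for one plus a divalent carbon, and it reasoned that the two oxygens would recover only part of that cost. The transition state was therefore expected to be late. The forecaster argued that the hydrogen should leave C6 before it could get close enough to bond to C4, so C6-H6 was expected to change before C4-H6. The forecaster thought that the rupture of the carbon-carbon link and the settling of the ring would come as a separate phase on the way down, so the path should run in two stages through one saddle point. For the barrier the forecaster reasoned that the two ring oxygens should bring it somewhat below what a plain alkane would need.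

Now to the calculation, and the conventions come first. Throughout, the level is B3LYP-D3(BJ)/def2-SVP in the gas phase and the energies are given in electronic energy, unless something else is named; a barrier is counted from the minimum at the reactant end of the path. For the bonds, the charges are IAO charges and the bond orders are of Wiberg's kind, in the IAO basis.

Look at the three reacting atoms near the reactant end of the path, and note where the methyl carbon stands relative to C6 and to H6: 3% into the stretch of the path in which the bonds change, the electronic energy at B3LYP-D3(BJ)/def2-SVP in the gas phase stands at 35.2 kcal/mol above the minimum at the reactant end of the path; C4-H6 is 2.40 Å long (bond order 0.00), C6-H6 is 1.10 Å long (0.93), C4-C6 is 2.03 Å long (0.83).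

Where does the top of the hill lie? The transition state comes at 39% of the stretch of the path in which the bonds change. The climb to that saddle point comes out as a barrier of 80.0 kcal/mol in electronic energy above the minimum at the reactant end of the path at B3LYP-D3(BJ)/def2-SVP in the gas phase. Single points on the same geometries give a barrier of 85.6 kcal/mol in electronic energy above the minimum at the reactant end of the path at ωB97M-V/def2-TZVP//B3LYP-D3(BJ)/def2-SVP in the gas phase. On the height of the hill, the blind forecast of 82.0 kcal/mol for the barrier in electronic energy above the minimum at the reactant end of the path at B3LYP-D3(BJ)/def2-SVP in the gas phase came out 2.0 kcal/mol too high, which counts as a hit. The blind forecast that the transition state would be late does not hold: judged by how far the bond changes have come, the transition state is early.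

How do the three bonds stand relative to one another at the saddle point? At the transition state, C4-C6 is further along than C4-H6, and at the transition state, C6-H6 is less advanced than C4-C6. The midpoints of the two bonds to hydrogen can be set side by side: C6-H6 is half changed at 49% of the stretch of the path in which the bonds change, and C4-H6 is half changed at 50% of that stretch. Now the sequence of these two. The blind forecast that C6-H6 would change before C4-H6 along the path stays open: the calculation does not settle it.

On the far side of the saddle point the thing to look at is where H6 has ended up and what remains between C4 and C6: 76% into the stretch of the path in which the bonds change, the electronic energy at B3LYP-D3(BJ)/def2-SVP in the gas phase stands at 49.9 kcal/mol above the minimum at the reactant end of the path; C4-H6 is 1.09 Å long (bond order 0.84), C6-H6 is 1.69 Å long (0.12), C4-C6 is 2.55 Å long (0.10).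

That leaves the shape of the whole path, where the blind forecast that the path would run in two stages does not hold: the path runs in one stage.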